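Notes to self on this step. The reactant is `CC(C)C/[CH:3]=[CH:9]/[C:8](C)(C)[S:5][C:2]#[N:6]`. C8 carries two methyl groups and the sulfur S5, and S5 carries the cyano group, in which C2 is triple-bonded to N6. Next to C8 sits C9, which is double-bonded to C3, and C3 bears an isobutyl group. With labels on the reacting atoms, the step as drawn is `CC(C)C/[CH:3]=[CH:9]/[C:8](C)(C)[S:5][C:2]#[N:6]>>CC(C)C[C@H:3]([CH:9]=[C:8](C)C)[N:6]=[C:2]=[S:5]`.

The step drawn here, read from left to right, is a [3,3]-sigmatropic rearrangement of an allylic cyanate or thiocyanate to an isocyanate or isothiocyanate.

Reading the two sides against each other, N6-C3 forms and S5-C8 breaks. C8-C9 rises to a double bond, C9-C3 drops to a single bond, C2-N6 drops from a triple to a double bond, and C2-S5 rises to a double bond. The reacting atoms S5, C2, N6, C3, C9 and C8 form a ring of six atoms at the transition state.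

From the structures one would expect one concerted event with no intermediate on the way. The forecaster reasoned that the tertiary carbon C8 should make S5-C8 long and weak. It argued that the breaking of S5-C8 should lead the closing of N6-C3. The forecaster thought that the trisubstituted alkene and the isothiocyanate connectivity would make the reaction clearly downhill. It concluded that a downhill reaction should have an early transition state. The tertiary carbon was also expected to lower the cost of the climb.

Now the path itself. Unless the sentence names something else, read every energy as electronic energy at B3LYP-D3(BJ)/def2-SVP in the gas phase and every barrier as measured from the minimum at the reactant end of the path. Also, by bond order is meant the Wiberg bond order in the IAO basis, by charge the IAO charge.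

The atoms to watch are N6, C3, S5 and C8. 25% of the way along the stretch of the path in which the bonds change, the electronic energy at B3LYP-D3(BJ)/def2-SVP in the gas phase lies 9.4 kcal/mol above the minimum at the reactant end of the path; N6-C3 measures 2.65 Å (bond order 0.06), S5-C8 measures 2.38 Å (0.52).

Where does the transition state lie? The transition state comes at 58% of the stretch of the path in which the bonds change. Look again at S5-C8 and N6-C3 there: 58% of the way along the stretch of the path in which the bonds change, the electronic energy at B3LYP-D3(BJ)/def2-SVP in the gas phase lies 13.5 kcal/mol above the minimum at the reactant end of the path; N6-C3 measures 2.22 Å (bond order 0.25), S5-C8 measures 2.80 Å (0.20).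

From the point at 58% of that stretch the energy has 23.7 kcal/mol yet to fall to the minimum at the product end of the path. The calculation gives a reaction energy of -10.2 kcal/mol at B3LYP-D3(BJ)/def2-SVP in the gas phase, in electronic energy, between the minima at the two ends of the path.

Do S5-C8 and N6-C3 change together or one after the other? S5-C8 is half changed at 33% of the stretch of the path in which the bonds change, and N6-C3 is half changed at 73% of that stretch. At the transition state, S5-C8 is further along than N6-C3. As to the sequence, the blind forecast that S5-C8 would change before N6-C3 along the path holds: along the path S5-C8 changes before N6-C3.

How many stages does the path have? The forecast that the path would run in one stage holds: the path has a single stage.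

What kind of transition state is this? The blind forecast that the transition state would be early does not hold: judged by how far the bond changes have come at the transition state, 51% on average (under 40% early, over 60% late), the transition state is central; the per cent of the stretch says where it lies on the way, which is another measure.

How high is the climb? In the calculation it comes to a barrier of 22.7 kcal/mol at ωB97M-V/def2-TZVP//B3LYP-D3(BJ)/def2-SVP in the gas phase, in electronic energy, above the minimum at the reactant end of the path. The climb along the path itself comes out as a barrier of 13.5 kcal/mol at B3LYP-D3(BJ)/def2-SVP in the gas phase, in electronic energy, above the minimum at the reactant end of the path. The blind forecast of 24.0 kcal/mol for the barrier in electronic energy above the minimum at the reactant end of the path at B3LYP-D3(BJ)/def2-SVP in the gas phase came out 10.5 kcal/mol too high. With the geometries unchanged, a better level, ωB97M-V/def2-TZVP, gives this step a reaction energy of -2.5 kcal/mol.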